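`C[C:2](=[N:3]/N)/[C:8](C)=[CH:7]/O`

Student: How does the barrier of this ring closure differ from one level of theory to another?

At the saddle point the reacting atoms N3, C2, C8 and C7 form a ring of four atoms, and every bond that changes lies in it. Start from the open chain `C[C:2](=[N:3]/N)/[C:8](C)=[CH:7]/O`. N3 is doubly bonded to C2 and carries an amino group. C2 is joined by a single bond to C8, and C8 is doubly bonded to C7, the carbon that bears the hydroxyl group. C2 and C8 each hold a methyl group. In the product `C[C:2]1=[C:8](C)[CH:7](O)[N:3]1N` the two ends of that chain are joined. C7-N3 forms. C8-C7 drops to a single bond, C2-C8 rises to a double bond, and C2-N3 drops to a single bond. The whole step reads `C[C:2](=[N:3]/N)/[C:8](C)=[CH:7]/O>>C[C:2]1=[C:8](C)[CH:7](O)[N:3]1N`.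

The saddle point and the minima on both sides of it were optimised at B3LYP-D3(BJ)/def2-SVP in the gas phase. Every other level named below is a single point on those structures.

Three questions are open. How high is the barrier at the level of the geometries? What do the other two levels make of it? What does each say of the energy of the closed ring against the open chain?

A convention comes before any number: unless something else is named, an energy here is an electronic energy at B3LYP-D3(BJ)/def2-SVP in the gas phase, and a barrier is counted from the minimum at the reactant end of the path.

For the climb to the saddle point, keeping the structures of the saddle point and of the minima on both sides as B3LYP-D3(BJ)/def2-SVP gave them, the barrier in electronic energy above the minimum at the reactant end of the path in the gas phase is 55.7 kcal/mol at B3LYP-D3(BJ)/def2-SVP, 55.5 kcal/mol at B3LYP/def2-SVP and 56.9 kcal/mol at M06-2X/def2-TZVP.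

Now the reaction energies, in the same order of levels. The geometry's own level gives a reaction energy of 18.7 kcal/mol in electronic energy between the minima at the two ends of the path at B3LYP-D3(BJ)/def2-SVP in the gas phase. Next stands a reaction energy of 18.0 kcal/mol in electronic energy between the minima at the two ends of the path at B3LYP/def2-SVP//B3LYP-D3(BJ)/def2-SVP in the gas phase. The third entry is a reaction energy of 16.9 kcal/mol in electronic energy between the minima at the two ends of the path at M06-2X/def2-TZVP//B3LYP-D3(BJ)/def2-SVP in the gas phase.

What remains is each shift of the barrier against the level of the geometries. In electronic energy in the gas phase, the change from B3LYP-D3(BJ)/def2-SVP to B3LYP/def2-SVP//B3LYP-D3(BJ)/def2-SVP moves the barrier, counted from the minimum at the reactant end of the path, by 0.2 kcal/mol, which counts as about the same. In electronic energy in the gas phase, the change from B3LYP-D3(BJ)/def2-SVP to M06-2X/def2-TZVP//B3LYP-D3(BJ)/def2-SVP raises the barrier, counted from the minimum at the reactant end of the path, by 1.2 kcal/mol.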